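`[CH:6]#[N+:4][S-:8].C[C:3](C)=[CH:9]c1ccc(Br)cc1`

One group differs between the two reactions: the aryl ring on C9. One member carries a 4-bromophenyl group there, with a single bromine on the ring carbon opposite the bond to C9. The other carries a pentafluorophenyl group, with fluorine on all five free ring carbons. Everything else is shared: two methyl groups on C3, a hydrogen on C9, and the partner `[CH:6]#[N+:4][S-:8]`, a chain of C6, N4 and S8 with a formal positive charge on N4 and a formal negative charge on S8.

What happens to these atoms? For the 4-bromophenyl member the step is `[CH:6]#[N+:4][S-:8].C[C:3](C)=[CH:9]c1ccc(Br)cc1>>C[C:3]1(C)[S:8][N:4]=[CH:6][C@H:9]1c1ccc(Br)cc1`. C6-C9 is a new bond, S8-C3 is a new bond, and C9-C3 drops to a single bond. The link between C6 and N4, triple in the partner, is double in the product. The product is a five-membered ring that holds one sulfur and one nitrogen.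

Where does the change sit? Directly on C9, an atom that gains a bond in this step. C3, the other carbon of the original double bond, stands next to it.

What does the change do to the barrier? Energies enter here, and barriers are counted from the separated molecules; unless something else is named they are given in electronic energy, in the gas phase, at ωB97M-V/def2-TZVP//B3LYP-D3(BJ)/def2-SVP. In the calculation, from the pentafluorophenyl member to the 4-bromophenyl member the barrier in electronic energy above the separated molecules at ωB97M-V/def2-TZVP//B3LYP-D3(BJ)/def2-SVP in the gas phase goes down by 1.6 kcal/mol, from 11.6 kcal/mol to 10.0 kcal/mol.

What do the two transition states look like, bond by bond? For the bonds and atoms, by bond order is meant the Wiberg bond order in the IAO basis, by charge the IAO charge, at B3LYP-D3(BJ)/def2-SVP. How far along the path does each stand? The transition state is early in both members.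

The bond to ask about is C6-C9, the one that forms at the atom carrying the changed group. Then comes S8-C3, at the neighbouring carbon. How long are they in each member, and what charges sit on C6, C9 and C3? In the optimised structures, the two members are about the same in the C6-C9 distance, the S8-C3 distance, the charge on C6, the charge on C9 and the charge on C3, all at the transition state.

How evenly do the two new bonds come on in the pentafluorophenyl member? At the transition state of the pentafluorophenyl member, C6-C9 and S8-C3 are about equally far along.

That leaves S8, the atom that carries the formal negative charge in the partner and ends up bonded to C3. The charge on S8 at the transition state of the pentafluorophenyl member, 0.00 e, is more positive than that at the transition state of the 4-bromophenyl member, -0.03 e.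

Where does the step end? Both members end in the same ring, still differing in the group on C9. The reaction energy in electronic energy between the separate, relaxed molecules of the two sides at ωB97M-V/def2-TZVP//B3LYP-D3(BJ)/def2-SVP in the gas phase for the pentafluorophenyl member, -49.6 kcal/mol, is higher than that for the 4-bromophenyl member, -51.6 kcal/mol.

And the two barriers at the level that gave the geometries? The barrier in electronic energy above the separated molecules at B3LYP-D3(BJ)/def2-SVP in the gas phase for the pentafluorophenyl member, 6.0 kcal/mol, and that for the 4-bromophenyl member, 5.2 kcal/mol, are about the same.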